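Bonds to make and break in `COC(=O)[C:5]1=[C:2](c2cc(F)cc(F)c2)[CH2:4][S:6](=O)(=O)[CH2:3]1>>COC(=O)[C:5]([C:2](c1cc(F)cc(F)c1)=[CH2:4])=[CH2:3].O=[S:6]=O`: C4-S6 and C3-S6 break, no new link opens between atoms that were apart, and S6 leaves with its two oxygens as sulfur dioxide. The reactant is a cyclic sulfone, a five-membered ring of S6 and four carbons. S6 carries two oxo oxygens and sits between the methylene carbons C3 and C4. The two remaining ring carbons, C2 and C5, are joined by the ring's double bond, with C5 next to C3 and C2 next to C4. C5 bears the methyl ester group, attached through its carbonyl carbon, which puts that carbon two bonds from C3. C2 bears a phenyl ring, and the two fluorines on this ring stand meta to C2, on the carbons flanking the position para to it. On the carbon side, C4-C2 rises to a double bond, C5-C3 rises to a double bond, and C2-C5 drops to a single bond. The organic product is an open-chain diene with C3 and C4 as its two terminal methylene ends, each now free of sulfur.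

We have computed 32 reactions of this reaction's class ourselves and counted them into a card (a summary in numbers, counted over reactions of one class); as drawn, each of them is a cheletropic loss of sulfur dioxide from a 3-sulfolene to a diene; all of them start from a 3,4-disubstituted 3-sulfolene with a methoxy, methoxycarbonyl, phenyl or trifluoromethyl group on a double-bond carbon of the ring; in all they have 14 to 20 non-hydrogen atoms. Among the card's reactions the group on the other double-bond carbon changes. The setting: electronic energy, ωB97M-V/def2-TZVP//B3LYP-D3(BJ)/def2-SVP, the gas phase; a barrier is measured from the minimum at the reactant end of the path. With 33.7 kcal/mol as their median, eight of ten of the card's barriers fall between 33.2 kcal/mol and 35.6 kcal/mol. Estimating each member by the median of all the others gives a mean absolute error of 1.3 kcal/mol, and 81% of the members come out within two kcal/mol. The estimate for this reaction is 33.6 kcal/mol: the median of the members beside it. This reaction's calculated barrier is 34.3 kcal/mol. Among the card's barriers this one lies inside the span that holds eight of ten. By 0.7 kcal/mol the estimate is too low: a miss smaller than the card's mean error, 1.3 kcal/mol. The two breaking bonds go by length on the card: the shorter of each reaction with the shorter ones, the longer with the longer; at the saddle point, the shorter breaking bond (C3-S6 here) spans 2.09 Å to 2.30 Å over the card's middle eight tenths, is estimated at 2.22 Å and calculated at 2.30 Å; the longer breaking bond (C4-S6 here) spans 2.35 Å to 2.45 Å over the card's middle eight tenths, is estimated at 2.41 Å and calculated at 2.36 Å.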